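`C/[C:9](O)=[C:8](\[C:3](N)=O)[NH2:2]`

Start with the drawing and with what sits on the reacting atoms: C8 carries an amino group, N2, and an amide group through its carbonyl carbon C3, and next to it C9 carries a methyl group and a hydroxyl group. You have the whole reaction here: `C/[C:9](O)=[C:8](\[C:3](N)=O)[NH2:2]>>C[C:9](O)([C:3](N)=O)[C-:8]=[NH2+:2]`. In this step a carbon-carbon bond forms, a carbon-carbon bond breaks, a carbon-nitrogen single bond becomes a double bond and a carbon-carbon double bond becomes a single bond; the steps of its class, steps that start from one molecule, taken from a public data set and computed anew, all share this pattern of bonds between the same elements. The sorting looks at the changing bonds and at which of them share an atom, at nothing beyond in the molecule; the members hold up to 10 non-hydrogen atoms. What do you have on the left? One open chain, whose C8-C9 double bond carries the nitrogen N2 at one end and the hydroxyl oxygen at the other. Which bonds change? C3 is joined to C8 on the left and to C9 on the right: C3-C9 forms and C3-C8 breaks. In the same step, C8-C9 drops to a single bond and C8-N2 rises to a double bond. And the transition state? At the saddle point C3, C8 and C9 form a three-membered ring, with N2 outside it. What is new in the product? C9 now bears four groups: the methyl group, the hydroxyl group, the amide group through C3, and C8. C8 is bonded to C9 and N2 alone and carries a formal negative charge, and N2, with its two hydrogens, carries a formal positive charge. In this class one molecule passes through the saddle point; its barriers here are measured from the minimum at the reactant end of the path, at B3LYP-D3(BJ)/def2-SVP, on that level's own geometries and harmonic frequencies, the gas ideal at 1 atm, 298.15 K. The Gibbs free energy of activation is the electronic barrier plus the changes in zero-point energy and thermal enthalpy, plus the entropy term, which is minus the temperature times the change in entropy. This step's barrier goes from 61.0 kcal/mol in electronic energy to 59.7 kcal/mol in free energy: by -1.3 kcal/mol. In the 110 steps counted for this class the median correction is -1.6 kcal/mol, four in five from -2.5 kcal/mol to -0.8 kcal/mol; this step's correction lies inside that range. On a further step of the class take 1.6 kcal/mol off the electronic barrier and keep a margin of 0.9 kcal/mol: that held in at least four of five counted steps. Tried on this step: 61.0 kcal/mol with 1.6 kcal/mol taken off comes to 59.4 kcal/mol; the calculation gives 59.7 kcal/mol: 0.3 kcal/mol off, inside the margin.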